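`COC[C@H:7](C)[C:4](=O)[N:9]=[N+:6]=[N-:1]`

Good morning. Start with C4, a carbonyl carbon, and ask what sits on it. On one side you find the chain N9, N6, N1, with a formal plus on N6 and a formal minus on N1. On the other side you find C7, a stereocentre that carries a methyl group, a methoxymethyl group and a hydrogen. Here is the whole change as drawn: `COC[C@H:7](C)[C:4](=O)[N:9]=[N+:6]=[N-:1]>>COC[C@H:7](C)[N:9]=[C:4]=O.[N:6]#[N:1]`.

As drawn, from left to right, this step is a Curtius rearrangement.

What must happen to the bonds? C7-C4 breaks and C7-N9 forms, so C7 moves from the carbonyl carbon onto the nitrogen next to it. N9-N6 breaks as well, and N6 and N1 leave as a molecule of nitrogen. C4-N9 rises to a double bond. N6-N1 is drawn double on the left and triple on the right.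

That leaves you with three questions. How high is the saddle point of this step? How far does that number move when you change the method and keep the structures? And where does the path end?

Take care with the phrase "the barrier". A barrier is an energy difference between a saddle point and a minimum, and one saddle point can carry several correct values. You must say which one you mean.

What follows is electronic energy at ωB97M-V/def2-TZVP on geometries from B3LYP-D3(BJ)/def2-SVP in the gas phase wherever nothing else is named, with each barrier counted from the reactant at its lowest located minimum.

So how high is it? For this step the calculation arrives at a barrier in electronic energy above the reactant at its lowest located minimum at ωB97M-V/def2-TZVP//B3LYP-D3(BJ)/def2-SVP in the gas phase that comes to 27.9 kcal/mol.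

Is that the only value for this saddle point? Put the values side by side. Keeping the structures of the saddle point and of the minima on both sides as B3LYP-D3(BJ)/def2-SVP gave them, the barrier in electronic energy above the reactant at its lowest located minimum in the gas phase is 35.7 kcal/mol at B3LYP-D3(BJ)/def2-SVP, 30.1 kcal/mol at B3LYP-D3(BJ)/def2-TZVP, 31.5 kcal/mol at M06-2X/def2-TZVP, 41.1 kcal/mol at PBE0-D3(BJ)/def2-SVP and 27.9 kcal/mol at ωB97M-V/def2-TZVP.

Now compare each one with the method that produced the geometries, one at a time. To begin with, going from B3LYP-D3(BJ)/def2-SVP to B3LYP-D3(BJ)/def2-TZVP//B3LYP-D3(BJ)/def2-SVP, in electronic energy in the gas phase, lowers the barrier, counted from the reactant at its lowest located minimum, by 5.6 kcal/mol. Next, going from B3LYP-D3(BJ)/def2-SVP to M06-2X/def2-TZVP//B3LYP-D3(BJ)/def2-SVP, in electronic energy in the gas phase, lowers the barrier, counted from the reactant at its lowest located minimum, by 4.2 kcal/mol. And going from B3LYP-D3(BJ)/def2-SVP to PBE0-D3(BJ)/def2-SVP//B3LYP-D3(BJ)/def2-SVP, in electronic energy in the gas phase, raises the barrier, counted from the reactant at its lowest located minimum, by 5.4 kcal/mol.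

Where does the step lead, then? You arrive at `COC[C@H](C)N=C=O` and `N#N`. For this change the calculation finds a reaction energy of -54.4 kcal/mol in electronic energy between the minima at the two ends of the path at ωB97M-V/def2-TZVP//B3LYP-D3(BJ)/def2-SVP in the gas phase. Beside it stands a reaction energy of -46.8 kcal/mol in electronic energy between the minima at the two ends of the path at B3LYP-D3(BJ)/def2-SVP in the gas phase.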